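Two rival paths leave one and the same starting structure, `N#C[C@@H:7]1[C:4](=O)[CH:3]=[C:2]1c1ccc([N+](=O)[O-])cc1`, and what differs between them is the alkene that each one delivers. The drawn ring holds four carbon atoms. C4 carries the carbonyl oxygen, C2 carries the nitrophenyl group, C7 carries the cyano group and one hydrogen, and C3 carries one hydrogen. C4 is joined to C3 and to C7, and C2 is joined to C3 and to C7, with the ring double bond between C3 and C2.

The E-alkene path is drawn as `N#C[C@@H:7]1[C:4](=O)[CH:3]=[C:2]1c1ccc([N+](=O)[O-])cc1>>N#C/[CH:7]=[C:2](/c1ccc([N+](=O)[O-])cc1)[CH:3]=[C:4]=O`, and its product is `N#C/C=C(\C=C=O)c1ccc([N+](=O)[O-])cc1`. The Z-alkene path is drawn as `N#C[C@@H:7]1[C:4](=O)[CH:3]=[C:2]1c1ccc([N+](=O)[O-])cc1>>N#C/[CH:7]=[C:2](\c1ccc([N+](=O)[O-])cc1)[CH:3]=[C:4]=O`, and its product is `N#C/[CH:7]=[C:2](/[CH:3]=[C:4]=O)c1ccc([N+](=O)[O-])cc1`. On both paths C4-C7 breaks and the ring opens. In the same step, as drawn, C3-C2 drops to a single bond, C2-C7 rises to a double bond, and C4-C3 rises to a double bond. Each product is an open chain that runs from C7 through C2 and C3 to C4, which keeps its oxygen. The nitrophenyl group stays on C2 and the cyano group stays on C7. The two drawings part only at the double bond between C2 and C7, and the paths go by the names of the alkenes made there.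

Three questions stand open. How long is the breaking bond at each saddle point? How high is each barrier? And in what do the two transition states differ?

By bond order is meant the Wiberg bond order in the IAO basis, by charge the IAO charge, at B3LYP-D3(BJ)/def2-SVP. Take the E-alkene path: its optimised saddle point shows a C4-C7 distance of 2.16 Å at the E-alkene transition state. On the other path the calculation finds a C4-C7 distance of 2.12 Å at the Z-alkene transition state.

Next come the barriers. Unless something else is named, an energy here is an electronic energy at ωB97M-V/def2-TZVP on geometries from B3LYP-D3(BJ)/def2-SVP in the gas phase, and a barrier is counted from the reactant at its lowest located minimum. For this pair of saddle points, from the Z-alkene path to the E-alkene path the barrier in electronic energy above the reactant at its lowest located minimum at ωB97M-V/def2-TZVP//B3LYP-D3(BJ)/def2-SVP in the gas phase goes up by 2.8 kcal/mol, from 21.4 kcal/mol to 24.2 kcal/mol. On that gap, the Z-alkene path is favoured over the E-alkene path, of the paths computed.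

What distinguishes the two saddle points? The breaking bond is the place to begin: C4-C7 at the E-alkene transition state, 2.16 Å, is longer than that bond at the Z-alkene transition state, 2.12 Å. Where each saddle point stands along its own path is a separate matter. In the calculation, the Z-alkene transition state is central, and the E-alkene transition state is late.

The atoms of the breaking bond can be compared as well, and here the two paths are about the same in the charge on C4 and the charge on C7, all at the transition state. The far ends of the two paths can also be set side by side: the reaction energy in electronic energy between the reactant and the product, each at its lowest located minimum at ωB97M-V/def2-TZVP//B3LYP-D3(BJ)/def2-SVP in the gas phase on the Z-alkene path, -4.5 kcal/mol, and that on the E-alkene path, -4.1 kcal/mol, are about the same.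

One further pair of barriers remains for the reader to set beside the gap given above: the barrier in electronic energy above the reactant at its lowest located minimum at B3LYP-D3(BJ)/def2-SVP in the gas phase on the Z-alkene path, 17.7 kcal/mol, is lower than that on the E-alkene path, 21.3 kcal/mol.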